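`CCO[C@:6]1(C)[CH:3]=[CH:8][O:7]1>>CCO/[C:6](C)=[CH:3]/[CH:8]=[O:7]`

`CC(C)(C)[C@:6]1(C)[CH:3]=[CH:8][O:7]1>>CC(C)(C)/[C:6](C)=[CH:3]/[CH:8]=[O:7]`

The pair shown is made of two reactions of a single class: from left to right as drawn, a four-electron ring opening of a 2H-oxete each time.

Both reactions have on the left-hand side a four-membered ring holding one oxygen atom, with a methyl group on its saturated carbon. In that ring, O7 is bonded to both C6 and C8, and C3 is double-bonded to C8 and single-bonded to C6. The right-hand side of each reaction is an open chain with O7 as a terminal carbonyl oxygen on C8. For both reactions alike, O7-C6 breaks, O7-C8 rises to a double bond, C3-C6 rises to a double bond, and C8-C3 drops to a single bond. The one group changed stands on C6: an ethoxy group, bound through its oxygen, in the ethoxy member, and a tert-butyl group, bound through its quaternary carbon, in the tert-butyl member. On the left-hand side this group sits directly on an atom of the breaking ring bond; on the right-hand side it sits directly on an atom of the new C3-C6 double bond.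

Only the level changes; the reaction energies stay electronic and in the gas phase; reaction energies are ranked with their signs, the more negative being the lower, and not ranked at 1.0 kcal/mol or less apart; at neither level is a structure relaxed again: reactants and products stand as optimised at B3LYP-D3(BJ)/def2-SVP; either member's reaction energy is a difference between the reactant and the product, each at its lowest located minimum: right-hand side less left-hand side.

At B3LYP/def2-SVP the reaction energy of the ethoxy member is -31.7 kcal/mol and that of the tert-butyl member -26.3 kcal/mol; the two differ by 5.4 kcal/mol, with the ethoxy member the lower.

For the reaction energy at B3LYP-D3(BJ)/def2-SVP the calculation returns -31.3 kcal/mol for the ethoxy member and -25.8 kcal/mol for the tert-butyl member, so that the ethoxy member lies 5.5 kcal/mol lower.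

The difference, the tert-butyl member's reaction energy less the ethoxy member's, is itself a reaction energy: that of a formal exchange, the tert-butyl member's reaction run forwards and the ethoxy member's run backwards.

From B3LYP/def2-SVP to B3LYP-D3(BJ)/def2-SVP, +0.4 kcal/mol is the shift of the ethoxy member's reaction energy and +0.5 kcal/mol that of the tert-butyl member's; that takes the difference from +5.4 kcal/mol to +5.5 kcal/mol: a change of 0.1 kcal/mol.

Within the class (368 counted pairs from 264 reactions), a reaction energy shifts by 0.6 kcal/mol in the median, a difference by 0.3 kcal/mol (sizes only); eight in ten differences change by 0.6 kcal/mol at most; ranking is possible at B3LYP/def2-SVP for 310 pairs: at B3LYP-D3(BJ)/def2-SVP the ranking comes out the same in 297, opposite in none, too close to call in 13; this pair was itself counted.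

If the pair is a new one of this class, carry the difference at B3LYP/def2-SVP over unchanged; eight times out of ten the difference at B3LYP-D3(BJ)/def2-SVP lies within 0.6 kcal/mol of that; of the 310 ranked pairs the ranking survives in 297; the 0.3 kcal/mol of a difference compares with 0.6 kcal/mol for a reaction energy on its own: at least double; the accuracy of either level is not what these counts test.

For this pair the rule is off by 0.1 kcal/mol, a miss within the 0.6 kcal/mol that covers eight pairs in ten; the ethoxy member stays the lower member, at B3LYP/def2-SVP and at B3LYP-D3(BJ)/def2-SVP.

How often such an estimate holds was counted on some computed cases of the class; for further cases it may hold less often.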